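Student: Which bonds have to change in `C[C:7]1=[C:8](C2CC2)[C:4](=O)[C:3](=[O:9])[N:1]1C>>C/[C:7]([C:8](C1CC1)=[C:4]=O)=[N:1]\C.[C-:3]#[O+:9]`, and how high is the barrier of that step?

Tutor: Two bonds have to break, N1-C3 and C3-C4, and no pair of atoms that stands apart in the reactant ends up bonded. The step drawn here, read from left to right, is a loss of carbon monoxide from a pyrrole-2,3-dione to an imidoylketene.

Take the reactant, `C[C:7]1=[C:8](C2CC2)[C:4](=O)[C:3](=[O:9])[N:1]1C`, atom by atom. Its five-membered ring runs through N1, C3, C4, C8 and C7. N1 is the ring nitrogen; it carries a methyl group and is bonded to C3 and C7. C3 and C4 are neighbouring carbonyl carbons: C3 holds O9, and C4 holds an oxygen that has no label. The ring's carbon-carbon double bond is C7-C8, with a methyl group on C7 and a cyclopropyl group on C8.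

Now look at C3. It is bonded to N1, C4 and O9, and the two bonds that break are both ring bonds of this one atom. C3 departs with O9 as `[C-:3]#[O+:9]`, and C3-O9 rises to a triple bond. The ring is then open, and the remaining atoms form the chain of `C/[N:1]=[C:7](\C)[C:8](=[C:4]=O)C1CC1`. In that chain, N1-C7 rises to a double bond, C8-C7 drops to a single bond, and C4-C8 rises to a double bond. C4 now bears C8 and its oxygen and nothing else, as the central carbon of the ketene unit. The cyclopropyl ring and the two methyl groups stay as drawn in the reactant.

Gas phase, electronic energies, barriers from the reactant at its lowest located minimum; the geometries come from B3LYP-D3(BJ)/def2-SVP. The barrier of this step: 50.3 kcal/mol at B3LYP-D3(BJ)/def2-SVP; 45.0 kcal/mol at B3LYP-D3(BJ)/def2-TZVP; the move, -5.3 kcal/mol. Over 125 steps of the class, computed alike, that change has a median of -5.1 kcal/mol; its middle eight tenths run from -5.6 kcal/mol to -4.6 kcal/mol: this step lies inside that span. For a next step of this class computed alike: add the class's median to the barrier at B3LYP-D3(BJ)/def2-SVP and allow for 0.5 kcal/mol: in eight of ten or more of these steps the sum lay that near the barrier at B3LYP-D3(BJ)/def2-TZVP. For this step the sum is 45.2 kcal/mol and the barrier at B3LYP-D3(BJ)/def2-TZVP 45.0 kcal/mol: 0.2 kcal/mol apart, within the allowance; without the median added the miss is 5.3 kcal/mol; this step is one of the 125 steps counted.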